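`CC(=O)[C:3]1=[CH:8][C:1](=O)[C@@H:2]1[Si](C)(C)C>>CC(=O)/[C:3]([CH:8]=[C:1]=O)=[CH:2]\[Si](C)(C)C`

`C[Si](C)(C)[C@@H:2]1[C:1](=O)[CH:8]=[C:3]1C(F)F>>C[Si](C)(C)/[CH:2]=[C:3](\C(F)F)[CH:8]=[C:1]=O`

The two reactions shown share their class: either one, taken from left to right as drawn, is an electrocyclic ring opening of a cyclobutenone to a vinylketene.

Shared by the acetyl member and the difluoromethyl member: a four-membered ring of C1, C2, C3 and C8 on the left-hand side, with a carbonyl oxygen on C1, a trimethylsilyl group and a hydrogen on C2, and a hydrogen on C8. C3 and C8 are the two ring atoms joined by the double bond. On the right-hand side of each member the ring is gone, and an open chain stands in its place: C8 carries the ketene end, running through C1 to the oxygen, and C2, with its trimethylsilyl group, forms the vinyl end on C3.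

The bond changes are the same for both members. C1-C2 breaks. C3-C2 rises to a double bond, C1-C8 rises to a double bond, and C8-C3 drops to a single bond.

The one changed group is on C3: an acetyl group in the acetyl member, a difluoromethyl group in the difluoromethyl member. It is bonded directly to C3 on both sides, and C3 is itself an atom whose bonds change. C3 is also bonded to C2, one end of the bond that breaks.

Only the level changes; the reaction energies stay electronic and in the gas phase; which member has the lower, that is the more negative, reaction energy is said only for differences above 1.0 kcal/mol; reactants and products keep the structures optimised at B3LYP-D3(BJ)/def2-SVP, at whichever level their energy is computed; a reaction energy is, for both members, the difference between the reactant and the product, each at its lowest located minimum, left-hand side subtracted from right-hand side.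

The reaction energies at M06-2X/def2-TZVP are -2.1 kcal/mol (the acetyl member) and -4.2 kcal/mol (the difluoromethyl member): the difluoromethyl member is lower in reaction energy by 2.1 kcal/mol.

At ωB97M-V/def2-TZVP the reaction energy of the acetyl member is 0.0 kcal/mol and that of the difluoromethyl member -1.5 kcal/mol; the difference comes to 1.5 kcal/mol, and the lower value belongs to the difluoromethyl member.

The difluoromethyl member's reaction energy less the acetyl member's equals the energy of an exchange on paper, in which the difluoromethyl member's reaction runs forwards and the acetyl member's backwards.

The shifts from M06-2X/def2-TZVP to ωB97M-V/def2-TZVP are +2.1 kcal/mol (the acetyl member) and +2.7 kcal/mol (the difluoromethyl member); with its sign, the difference is -2.1 kcal/mol before and -1.5 kcal/mol after the change, 0.6 kcal/mol apart.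

For this class the count runs over 350 pairs, which draw on 307 reactions: a pair's difference changes by a median of 0.3 kcal/mol, against 2.4 kcal/mol for a reaction energy alone, both as sizes; in eight pairs out of ten the change is 0.6 kcal/mol or less; for the 247 pairs that can be ranked at M06-2X/def2-TZVP, the ranking at ωB97M-V/def2-TZVP is the same in 229, reversed in none and too close to call in 18; this pair was itself counted.

In the case of one more pair from this class, the difference at ωB97M-V/def2-TZVP can be put equal to the one at M06-2X/def2-TZVP, a rule that is off by 0.6 kcal/mol or less eight times out of ten; in 229 of the 247 ranked pairs the lower member stays the same; one reaction energy alone shifts by 2.4 kcal/mol in the median, at least double the 0.3 kcal/mol of a difference; what is measured is the change of level, not the error of either level.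

In this pair the difference changes by 0.6 kcal/mol, within the rule's 0.6 kcal/mol; at M06-2X/def2-TZVP as at ωB97M-V/def2-TZVP, the lower reaction energy belongs to the difluoromethyl member.

How often such an estimate holds was counted on some computed cases of the class; for further cases it may hold less often.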